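What could the forecaster see, and what not? It saw the drawn reaction, `N/[N:3]=[C:9](\N)C[CH3:6]>>N[NH:3][C:9]1(N)C[CH2:6]1`, and the list of bonds that change. It saw no number from the calculation: no height, no distance, no bond order. On the left stands an open chain. N3 is doubly bonded to C9 and carries an amino group, while C9 carries a second amino group and an ethyl group whose methyl carbon is C6. On the right a three-membered ring has closed. C6-C9 forms, C6-H6 breaks, N3-H6 forms, and C9-N3 drops to a single bond. What the drawing cannot settle is how high the climb is, or where each atom stands at the top.

The forecaster reasoned that H6 would have to cross a short bite from C6 to N3. It expected the new C6-C9 bond to form with poor overlap. It also expected C9 to give up the conjugation with its two nitrogens as it rehybridized. In the forecaster's view nothing would pay for the lost carbon-nitrogen double bond and the new small ring. The forecaster concluded that the transition state should be late, with the look of the closed ring more than the open chain. It expected C6-H6 to be stretched there and N3-H6 to be short already. The forecaster judged that the barrier should be that of a carbon-to-heteroatom shift forced through a small cyclic arrangement.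

How high is the climb, then? Any value needs its convention: barriers are counted from the minimum at the reactant end of the path; unless something else is named they are given in electronic energy, in the gas phase, at ωB97M-V/def2-TZVP//B3LYP-D3(BJ)/def2-SVP. The calculation arrives at a barrier of 70.6 kcal/mol in electronic energy above the minimum at the reactant end of the path at ωB97M-V/def2-TZVP//B3LYP-D3(BJ)/def2-SVP in the gas phase. The blind forecast of 72.0 kcal/mol for the barrier in electronic energy above the minimum at the reactant end of the path at ωB97M-V/def2-TZVP//B3LYP-D3(BJ)/def2-SVP in the gas phase was 1.4 kcal/mol too high, which counts as a hit. And the energy of the whole step? The computed value is a reaction energy of 32.5 kcal/mol in electronic energy between the minima at the two ends of the path at ωB97M-V/def2-TZVP//B3LYP-D3(BJ)/def2-SVP in the gas phase.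

Is this one saddle point on one path? The optimised structure has a single imaginary frequency of 378i cm-1, and the path has a single stage.

Where does H6 stand on its way to N3? The computed structure has N3-H6 at 1.04 Å at the transition state, beside N3-H6 at 1.02 Å at the product end of the path. The blind forecast of 1.30 Å for N3-H6 at the transition state was 0.26 Å too long. And what of the atom that H6 leaves? The values there are C6-H6 at 1.10 Å at the reactant end of the path and C6-H6 at 2.29 Å at the transition state. The forecast of 1.45 Å for C6-H6 was 0.84 Å too short. How close are the two ring-closing carbons? The path gives C6-C9 at 1.53 Å at the product end of the path and C6-C9 at 2.37 Å at the transition state.

Distances leave open how far each bond has come, and that needs a measure of its own. By bond order is meant the Wiberg bond order in the IAO basis, by charge the IAO charge, at B3LYP-D3(BJ)/def2-SVP. The computed bond orders are a C6-C9 bond order of 0.16 at the transition state, an N3-H6 bond order of 0.78 and a C6-H6 bond order of 0.10. For the link between C9 and N3 there is a C9-N3 bond order of 1.29.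

Which motion carries the imaginary mode? Of the stretching of the three forming and breaking bonds in the imaginary mode, C6-H6 makes up 94%. What of the charges on the atoms that part? The calculation assigns C6 with a charge of -0.37 e at the reactant end of the path and C6 with a charge of -0.71 e at the transition state. For the migrating hydrogen it has H6 with a charge of 0.14 e at the reactant end of the path and H6 with a charge of 0.25 e at the transition state.

What remains to be known is the sequence and the position of the saddle point on the path. Along the path C6-H6 changes before C6-C9, and along the path C6-H6 and N3-H6 change together. C6-C9 has covered 17% of the way to its product bond order at the transition state. N3-H6 has covered 85% of the way to its product bond order, and C6-H6 has covered 90% of the way to its product bond order. On average the three forming and breaking bonds stand at 64% of their change in bond order. The blind forecast that the transition state would be late holds: this is a late transition state.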